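Student: Which bonds change when this azide meets this alkene, and where on the way does the top of the climb lie?

Tutor: Let us begin with the step as drawn: `COC(=O)[N:8]=[N+:1]=[N-:5].COC(=O)CN1C(=O)[CH:9]=[CH:3]C1=O>>COC(=O)CN1C(=O)[C@@H:9]2[N:8](C(=O)OC)[N:1]=[N:5][C@@H:3]2C1=O`. Read the azide along its chain of three nitrogens: N8, N1, N5. N8 carries the ester group, a carbonyl carbon with a methoxy group on it. N1, in the middle, bears a formal positive charge. N5, at the end of the chain, bears a formal negative charge and no substituent.

The other molecule has a five-membered ring holding one nitrogen and two carbonyl groups. That ring nitrogen carries a methylene with a second ester group on it. C9 and C3 are the two carbons of the double bond, and each of them is bonded to one of the ring carbonyl carbons and to one hydrogen.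

Now compare the two sides of the arrow. Two bonds form, N8-C9 and N5-C3, and they close a new ring through C9, N8, N1, N5 and C3. C9-C3 drops to a single bond, and N8-N1 drops to a single bond as well. The old ring and the new ring share C9-C3. N8 keeps its ester group, and on the right N1 and N5 are neutral, with a double bond drawn between them.

The step drawn here, read from left to right, is a 1,3-dipolar cycloaddition of an azide to an alkene.

For what comes next, the level is B3LYP-D3(BJ)/def2-SVP in the gas phase, the energies are given in electronic energy and a barrier is counted from the complex of the two partners, unless something else is named. For the bonds, the charges are IAO charges and the bond orders are of Wiberg's kind, in the IAO basis. The path runs in one stage.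

Where on the path does the transition state lie? The transition state is reached at 47% of the stretch of the path in which the bonds change. How high does it stand? The calculation finds an 18.1 kcal/mol barrier above the complex of the two partners, in electronic energy at B3LYP-D3(BJ)/def2-SVP in the gas phase, beside a 22.8 kcal/mol barrier above the complex of the two partners, in electronic energy at ωB97M-V/def2-TZVP//B3LYP-D3(BJ)/def2-SVP in the gas phase. How far have the two forming bonds come there? At the transition state the two forming bonds stand, on average, at 37% of their change in bond order; under 40% counts as early and over 60% as late, so it is early; the per cent of the stretch measures something else, the place on the way.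

Turn to N8-C9 and N5-C3 once more: at 51% of the stretch of the path in which the bonds change, the electronic energy at B3LYP-D3(BJ)/def2-SVP in the gas phase is 17.9 kcal/mol above the complex of the two partners, with N8-C9 at 2.02 Å (bond order 0.42), N5-C3 at 2.12 Å (0.40). Then look again at N8-C9 and N5-C3: at 98% of that stretch the energy is -10.2 kcal/mol, with N8-C9 at 1.54 Å (bond order 0.90), N5-C3 at 1.60 Å (0.90).

The point at 98% of that stretch is not the path's end: its energy stands 5.7 kcal/mol above the minimum at the product end of the path. The step comes out with a -15.9 kcal/mol reaction energy between the minima at the two ends of the path, in electronic energy at B3LYP-D3(BJ)/def2-SVP in the gas phase.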